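Bonds to make and break in `c1ccc(/[CH:8]=[CH:1]\[CH2:5][N:7]=[N+:3]=[N-:9])nc1>>c1ccc([C@@H:8]([N:9]=[N+:3]=[N-:7])[CH:1]=[CH2:5])nc1`: N9-C8 forms, N7-C5 breaks. As drawn, from left to right, this step is a [3,3]-sigmatropic shift of an allylic azide (Winstein rearrangement).

On the left the molecule is an azide on a three-carbon chain: C5 is a methylene carbon carrying N7, C1 is its neighbour, and C8 is the other alkene carbon, which carries a pyridine ring through the ring carbon next to the ring nitrogen. C8 and C1 share the double bond, drawn cis, with the pyridine ring and C5 as its two substituents. The azide chain runs N7, N3, N9, with N7 on carbon, N3 carrying the positive formal charge and N9 at the free end carrying the negative one. On the right stands an isomer. C8 holds hydrogen, N9, C1 and the pyridine ring, four different groups, and is drawn with one defined configuration. C1-C8 drops to a single bond and C5-C1 rises to a double bond, which leaves C5 as the terminal methylene of a vinyl group. N9 is now the azide nitrogen on carbon, and N7 is the free end with the negative formal charge.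

All energies are electronic energies in the gas phase; reaction energies are differences between the reactant and the product, each at its lowest located minimum; one set of geometries, optimised at B3LYP-D3(BJ)/def2-SVP, serves both levels. This step's reaction energy reads 3.0 kcal/mol at M06-2X/def2-TZVP and 2.1 kcal/mol at ωB97M-V/def2-TZVP, a shift of -0.9 kcal/mol. Within the class, over 108 counted steps, the same change of level shifts the reaction energy by -0.7 kcal/mol in the median, by -1.0 kcal/mol to -0.1 kcal/mol in eight of ten; this step is among those counted and lies inside that span. For a further step in this class, take 0.7 kcal/mol off the value at M06-2X/def2-TZVP, and the result estimates that step's reaction energy at ωB97M-V/def2-TZVP, allowing 0.6 kcal/mol (how far that span reaches from its median); the margin tells how well the one level can stand in for the other in this class, not how accurate either is. Worked on this step, 3.0 kcal/mol less 0.7 kcal/mol makes 2.3 kcal/mol; the calculation at ωB97M-V/def2-TZVP has 2.1 kcal/mol, a gap of 0.2 kcal/mol, inside the margin.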